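On seeing `C[C:4](=O)[CH2:9][C@:5]1(O)N[O:3]1` beside `C[C:4](=O)[O:3]N[C:5](O)=[CH2:9]`, the forecaster thought of an acyl transfer tied to the opening of the three-membered ring. The drawn structures set the task. O3 sits in that small ring with the nitrogen and C5, and C5 also bears a hydroxyl group and the methylene carbon C9. C9 in turn is bonded to the ketone carbon C4. In the product O3 remains on the nitrogen and has acquired the acetyl group. The bond C4-O3 forms, C9-C4 breaks and C5-O3 breaks, while C5-C9 rises to a double bond.

The forecaster reasoned that a cyclic arrangement of O3, C5, C9 and C4 would be tight and costly. It reasoned that the opening of the small ring should relieve part of that cost, and that the hydroxyl group on C5 and the developing enol should steady the negative character expected on C9. The forecaster assumed that the ketone carbon would accept O3 readily. Cleaving two sigma bonds in a single event should still demand a price, in the forecaster's view, and its barrier was guessed on that balance. For the geometry, the forecaster expected C5-O3 to be the easiest bond to loosen and to be stretched past its normal length. C9-C4 was expected to need the help of the developing enol and to be stretched somewhat further. The forecaster pictured both breaking bonds about midway and the new bond to O3 substantially made, so that the transition state should lie centrally between the two ends.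

The optimised saddle point is a ring of four reacting atoms, and it carries a single imaginary frequency of 529i cm-1. Within that mode, C9-C4 makes up 56% of the stretching of the three forming and breaking bonds in the imaginary mode, whereas C5-O3 makes up 12% of the stretching of the three forming and breaking bonds in the imaginary mode. The geometry can be taken bond by bond. The bond between the methylene carbon and the ketone carbon starts with C9-C4 measuring 1.53 Å at the reactant end of the path, and the saddle point has C9-C4 measuring 1.85 Å at the transition state. On this distance, the forecast of 2.00 Å for C9-C4 is 0.15 Å longer than the calculated value and counts as a hit. The ring bond to oxygen begins with C5-O3 measuring 1.39 Å at the reactant end of the path, and the computed structure at the top of the path has C5-O3 measuring 2.00 Å at the transition state. The forecast of 1.90 Å for C5-O3 is 0.10 Å shorter than the calculated value and counts as a hit. Even so, the guess that C9-C4 would be stretched further than C5-O3 does not hold. The new bond completes the set, with C4-O3 measuring 1.84 Å against C4-O3 measuring 1.36 Å at the product end of the path.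

Lengths alone do not tell how far each bond has changed, and for that question a convention is required: bond orders are Wiberg bond orders in the IAO basis and charges are IAO charges, at B3LYP-D3(BJ)/def2-SVP. In these terms, C5-O3 has covered 80% of the way to its product bond order at the transition state, and C9-C4 has covered 42% of the way to its product bond order. C5-O3 is thus further along than the midway point that the forecaster pictured. For the bond being made, C4-O3 has covered 42% of the way to its product bond order. The carbon-carbon link of the future enol shows a C5-C9 bond order of 1.24. As to sequence, along the path C5-O3 changes before C4-O3, and along the path the bonds change in one stage. The averaged figure addresses where the saddle point lies: the three forming and breaking bonds have made 55% of their change in bond order on average at the transition state. Regarding that location, the blind forecast that the transition state would be central holds: the transition state is central.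

The charges on the reacting atoms can be followed in pairs. The methylene carbon appears as C9 with a charge of -0.32 e at the reactant end of the path and as C9 with a charge of -0.39 e at the transition state. The migrating oxygen appears as O3 with a charge of -0.36 e at the reactant end of the path and as O3 with a charge of -0.44 e at the transition state.

What remains is the energy, and its convention comes first: the level is ωB97M-V/def2-TZVP//B3LYP-D3(BJ)/def2-SVP in the gas phase and the energies are given in electronic energy, unless something else is named; a barrier is counted from the minimum at the reactant end of the path. Between the two ends the calculation finds a reaction energy of -7.9 kcal/mol in electronic energy between the minima at the two ends of the path at ωB97M-V/def2-TZVP//B3LYP-D3(BJ)/def2-SVP in the gas phase. The height of the saddle point was evaluated with three functionals on one geometry. One of them yields a barrier of 43.9 kcal/mol in electronic energy above the minimum at the reactant end of the path at B3LYP-D3(BJ)/def2-SVP in the gas phase. Another yields a barrier of 50.7 kcal/mol in electronic energy above the minimum at the reactant end of the path at M06-2X/def2-TZVP//B3LYP-D3(BJ)/def2-SVP in the gas phase. The reference treatment arrives at a barrier of 48.0 kcal/mol in electronic energy above the minimum at the reactant end of the path at ωB97M-V/def2-TZVP//B3LYP-D3(BJ)/def2-SVP in the gas phase. Set against this value, the blind forecast of 30.0 kcal/mol for the barrier in electronic energy above the minimum at the reactant end of the path at ωB97M-V/def2-TZVP//B3LYP-D3(BJ)/def2-SVP in the gas phase lies 18.0 kcal/mol under the calculated value.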